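Student: How far does the barrier of this step move between two kinds of calculation on the same geometries, and what do I allow for on a next step of its class?

Tutor: Begin with the drawing, and with the groups around the atoms that react: `C[Si](C)(C)Oc1cccc(-[c:9]2[n:7][s:6][c:3](=O)[o:8]2)c1>>C[Si](C)(C)Oc1cccc([C:9]#[N+:7][S-:6])c1.O=[C:3]=[O:8]`. As drawn, from left to right, this step is a loss of carbon dioxide from a 1,3,4-oxathiazol-2-one to a nitrile sulfide. The reactant is one molecule made of two rings joined by a single bond. The heterocycle has five ring atoms, running C9, N7, S6, C3, O8, with O8 bonded back to C9. C9 carries the benzene ring as its one substituent, and on that benzene ring a trimethylsilyloxy group stands meta to C9. C3 carries a carbonyl oxygen outside the ring, and its other two neighbours are S6 and O8. N7, S6 and O8 bear nothing beyond their neighbours in the ring.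

Now the changes. Two bonds of the ring break, C9-O8 and S6-C3. These two breaks divide the ring into a piece of three atoms, C9, N7 and S6, and a piece of two atoms, C3 and O8, and the carbonyl oxygen stays on C3. In the new carbon dioxide, C3-O8 rises to a double bond, and C3 bears two double bonds to oxygen. In the other product, C9-N7 is drawn as a triple bond, with the benzene ring still on C9. N7 now bears a formal positive charge, and S6, with N7 as its one neighbour, bears a formal negative charge.

Barriers from the reactant at its lowest located minimum, in electronic energy, in the gas phase, on geometries optimised at B3LYP-D3(BJ)/def2-SVP. 32.6 kcal/mol at B3LYP-D3(BJ)/def2-SVP, 32.1 kcal/mol at B3LYP-D3(BJ)/def2-TZVP: this step's barrier moves by -0.5 kcal/mol between the two. Its class, 97 steps computed alike, has a median of -0.6 kcal/mol for that change, with eight of ten from -0.8 kcal/mol to -0.3 kcal/mol: this step lies inside that span. In eight of ten or more of these steps the class's median, added to the barrier at B3LYP-D3(BJ)/def2-SVP, gave the barrier at B3LYP-D3(BJ)/def2-TZVP to within 0.3 kcal/mol: on a next step of the class computed alike allow for that much. This step's own sum, 32.0 kcal/mol, misses its barrier at B3LYP-D3(BJ)/def2-TZVP by 0.1 kcal/mol: within the allowance. On the same geometries the more reliable ωB97M-V/def2-TZVP gives this step a barrier of 40.0 kcal/mol.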